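`C=C/[CH:3]=[CH:4]\[CH:9]=[CH:7]/[CH2:8]CC(C)C`

A: Look at the ends of the chain as drawn. C3 carries a vinyl group, C8 carries an isobutyl chain, and H8 is bonded to C8.

B: Then write out the step.

A: Here it is: `C=C/[CH:3]=[CH:4]\[CH:9]=[CH:7]/[CH2:8]CC(C)C>>C=C[CH2:3]/[CH:4]=[CH:9]\[CH:7]=[CH:8]\CC(C)C`.

A: The step drawn here, read from left to right, is a [1,5]-sigmatropic hydrogen shift.

B: Which bonds change?

A: H8-C8 breaks and H8-C3 forms. C8-C7 and C9-C4 rise to double bonds, while C7-C9 and C4-C3 drop to single bonds.

B: What would someone holding only the structures say about the height of the barrier?

A: The forecaster reasoned, mistakenly, that the two Z geometries would hold C3 and C8 close to each other; only the one at C7-C9 helps them meet, while the one at C4-C3 sets where the vinyl group points. It expected the vinyl group on C3 to extend the delocalised array at the transition state and bring the barrier down. It thought the isobutyl chain would slightly weaken the breaking bond. The forecaster concluded that the barrier should lie a bit below that of a plain cis diene.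

B: And the energy of the step?

A: The forecaster reasoned that the conjugated triene would lose one conjugative link and pay for that loss. It expected the new E double bond at C7-C8 to win part of that cost back. The forecaster concluded that the step should be uphill.

B: So how high is the barrier in the calculation?

A: The setting, unless another is named: electronic energy, ωB97M-V/def2-TZVP//B3LYP-D3(BJ)/def2-SVP, the gas phase, with a barrier measured from the reactant at its lowest located minimum. The calculation gives a barrier that comes to 41.9 kcal/mol in electronic energy above the reactant at its lowest located minimum at ωB97M-V/def2-TZVP//B3LYP-D3(BJ)/def2-SVP in the gas phase. The blind forecast of 34.0 kcal/mol for the barrier in electronic energy above the reactant at its lowest located minimum at ωB97M-V/def2-TZVP//B3LYP-D3(BJ)/def2-SVP in the gas phase turned out 7.9 kcal/mol too low.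

B: From where else can the count start?

A: The minimum at the reactant end of the path is a starting point of its own, with a barrier that comes to 33.9 kcal/mol in electronic energy above the minimum at the reactant end of the path at ωB97M-V/def2-TZVP//B3LYP-D3(BJ)/def2-SVP in the gas phase.

B: And other levels on the same geometries?

A: Level after level on the same structures (the saddle point and the minima on both sides, from B3LYP-D3(BJ)/def2-SVP), the barrier in electronic energy above the reactant at its lowest located minimum in the gas phase reads 39.8 kcal/mol at B3LYP-D3(BJ)/def2-SVP, 41.0 kcal/mol at B3LYP-D3(BJ)/6-31G(d), 37.6 kcal/mol at PBE0-D3(BJ)/def2-SVP and 41.9 kcal/mol at ωB97M-V/def2-TZVP. Set against B3LYP-D3(BJ)/def2-SVP, B3LYP-D3(BJ)/6-31G(d)//B3LYP-D3(BJ)/def2-SVP raises the barrier, counted from the reactant at its lowest located minimum, by 1.2 kcal/mol; both barriers are in electronic energy in the gas phase. Set against B3LYP-D3(BJ)/def2-SVP, PBE0-D3(BJ)/def2-SVP//B3LYP-D3(BJ)/def2-SVP lowers the barrier, counted from the reactant at its lowest located minimum, by 2.2 kcal/mol; both barriers are in electronic energy in the gas phase.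

B: What about a continuum solvent?

A: At B3LYP-D3(BJ)/def2-SVP, in electronic energy, a conductor-like polarizable continuum model of toluene in place of the gas phase moves the barrier, counted from the reactant at its lowest located minimum, by 0.4 kcal/mol: the two values count as about the same.

B: And the second model of that solvent?

A: At B3LYP-D3(BJ)/def2-SVP, in electronic energy, the SMD (solvation model based on density) continuum model of toluene in place of the gas phase moves the barrier, counted from the reactant at its lowest located minimum, by 0.3 kcal/mol: the two values count as about the same.

B: A second solvent?

A: At B3LYP-D3(BJ)/def2-SVP, in electronic energy, a conductor-like polarizable continuum model of acetonitrile in place of the gas phase moves the barrier, counted from the reactant at its lowest located minimum, by 0.8 kcal/mol: the two values count as about the same.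

B: And its other model?

A: At B3LYP-D3(BJ)/def2-SVP, in electronic energy, the SMD (solvation model based on density) continuum model of acetonitrile in place of the gas phase moves the barrier, counted from the reactant at its lowest located minimum, by 0.8 kcal/mol: the two values count as about the same.

B: Where does the step lead?

A: The step shows a reaction energy that comes to -4.1 kcal/mol in electronic energy between the minima at the two ends of the path at ωB97M-V/def2-TZVP//B3LYP-D3(BJ)/def2-SVP in the gas phase. The same path shows a reaction energy that comes to -2.2 kcal/mol in electronic energy between the minima at the two ends of the path at B3LYP-D3(BJ)/def2-SVP in the gas phase. The two species give a reaction energy that comes to 2.4 kcal/mol in electronic energy between the reactant and the product, each at its lowest located minimum at ωB97M-V/def2-TZVP//B3LYP-D3(BJ)/def2-SVP in the gas phase. The blind forecast of 3.0 kcal/mol for the reaction energy in electronic energy between the reactant and the product, each at its lowest located minimum at ωB97M-V/def2-TZVP//B3LYP-D3(BJ)/def2-SVP in the gas phase turned out 0.6 kcal/mol too high, which counts as a hit.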